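Start with the groups on the reacting atoms, as drawn in `O=[C:9]=[CH:2]Cl.CC(C)(C)OC[CH:3]=[O:8]>>CC(C)(C)OC[C@H:3]1[C@@H:2](Cl)[C:9](=O)[O:8]1`: chlorine and hydrogen on C2, hydrogen and a tert-butoxymethyl chain on C3. The step drawn here, read from left to right, is a [2+2] cycloaddition of a ketene with a carbonyl compound to a beta-lactone. The left side has two molecules. `O=[C:9]=[CH:2]Cl` is a chlorinated ketene: C2 is double-bonded to C9, and C9 is double-bonded to an oxygen that carries no label. `CC(C)(C)OC[CH:3]=[O:8]` is an aldehyde: C3 is double-bonded to O8, and one methylene separates C3 from the oxygen of the tert-butyl ether. The right side has one molecule, `CC(C)(C)OC[C@@H:3]1[O:8][C:9](=O)[C@@H:2]1Cl`, with a four-membered ring of three carbons and one oxygen. C2-C3 is a new bond, joining the chlorine-bearing carbon of the ketene to the aldehyde carbon. C9-O8 is the other new bond, joining the central carbon of the ketene to the aldehyde oxygen. No bond is lost outright as drawn: C2-C9 drops to a single bond, and C3-O8 drops to a single bond. C2 and C3 are neighbours in the ring, and both are stereocentres with a specified configuration as drawn. Each reaction energy is taken between the separate, relaxed molecules of the two sides; the comparison is of electronic energies in the gas phase; one set of geometries, optimised at B3LYP-D3(BJ)/def2-SVP, serves both levels. The reaction energy of this step is -39.8 kcal/mol at B3LYP-D3(BJ)/def2-SVP, -33.2 kcal/mol at B3LYP-D3(BJ)/def2-TZVP; that is a shift of +6.6 kcal/mol. Over 383 counted steps of this class, the same change of level shifts the reaction energy by +6.3 kcal/mol in the median, by +5.4 kcal/mol to +7.4 kcal/mol in eight of ten; this step is among those counted and lies inside that span. As to a further step of the class, its reaction energy at B3LYP-D3(BJ)/def2-SVP plus 6.3 kcal/mol stands for the one at B3LYP-D3(BJ)/def2-TZVP, with a margin of 1.1 kcal/mol (how far that span reaches from its median); the margin is on the shift between the two levels alone, not on how accurate either level is. This step by the rule: -39.8 kcal/mol plus 6.3 kcal/mol comes to -33.5 kcal/mol; the calculation at B3LYP-D3(BJ)/def2-TZVP has -33.2 kcal/mol, 0.3 kcal/mol away, inside the margin.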